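`O=C(c1cccc([C:7]2=[CH:10][C:3](=[O:5])[C:4](=[O:8])[O:1]2)c1)C(F)(F)F`

Start with the atoms that react, and with what sits on them. What does C7 carry? A benzene ring, and that ring bears a trifluoroacetyl group meta to C7: a ketone carbonyl with a trifluoromethyl group on it. And C10, next to C7? One hydrogen, beside its two ring neighbours. C3 bears O5 as a ketone oxygen, C4 bears O8 as a carbonyl oxygen, and C3 is bonded directly to C4, so two carbonyl groups stand next to each other. O1 is the ring oxygen, bonded to C7 on one side and to C4 on the other, so C4 is the carbonyl carbon of a cyclic ester.

The reactant's five-membered ring holds one oxygen and four carbons. Walk round it and you meet O1, C4, C3, C10 and C7, then O1 again, with a carbon-carbon double bond between C7 and C10.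

Now the step as drawn, with its labels: `O=C(c1cccc([C:7]2=[CH:10][C:3](=[O:5])[C:4](=[O:8])[O:1]2)c1)C(F)(F)F>>O=C(c1cccc([C:7]([CH:10]=[C:3]=[O:5])=[O:1])c1)C(F)(F)F.[C-:4]#[O+:8]`. As drawn, from left to right, this step is a loss of carbon monoxide from a furan-2,3-dione to an alpha-oxoketene.

What has to change between the two sides? Two bonds break, O1-C4 and C4-C3, and the drawing has no new bond between atoms that were apart. Those two breaks release C4 with O8 still on it, and this pair leaves as carbon monoxide, `[C-:4]#[O+:8]`. C4-O8 rises to a triple bond.

What becomes of the remaining atoms? The five-membered ring is open, and the chain that remains is `[O:5]=[C:3]=[CH:10][C:7](=[O:1])c1cccc(C(=O)C(F)(F)F)c1`. O1 stays on C7, and O1-C7 rises to a double bond, so C7 is now a ketone carbon that still carries its benzene ring. C10-C7 drops to a single bond. C3-C10 rises to a double bond, so C10, with its hydrogen, is now joined to C3 by a double bond. O5 stays on C3, drawn doubly bonded on both sides of the arrow, and C3 is the central carbon of the ketene. The trifluoroacetyl group stands unchanged on both sides.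

So two bonds at C4 have to go. How far along the path to these two products does the saddle point lie?

How far a bond has come means the share that it has made of its change in Wiberg bond order between the path's two ends; energies are electronic, at B3LYP-D3(BJ)/def2-SVP, in the gas phase, counted from the minimum at the reactant end of the path. This step's barrier is 27.3 kcal/mol and its reaction energy +17.8 kcal/mol. At the saddle point O1-C4 measures 2.08 Å (bond order 0.24) and C4-C3 measures 2.06 Å (bond order 0.37). There the two breaking bonds have come 67% of their way on the mean; in its class, 158 steps computed alike, the median is 69% and eight of ten lie between 65% and 74%: this step lies inside that span. Cut in two at their median reaction energy, +18.8 kcal/mol, these steps part so: the less uphill half has its saddle points at a median of 67%, the other half at 72%: in this class the bonds have come less far at the saddle points of the less uphill steps; this step is of the less uphill half. Taken class by class, 87 classes computed alike: the classes' saddle points lie at a median of 27% in the third with the most downhill median reaction energies (-107.9 kcal/mol to -31.5 kcal/mol), 39% in the middle third, 51% in the third at the uphill end (-9.5 kcal/mol to +39.7 kcal/mol); this step's class, at +18.8 kcal/mol, belongs to the last third; for related steps textbooks know this direction, the more downhill the earlier the saddle point, as the Hammond postulate. Of every 100 steps of this step's class 78 have the bond in O1-C4's place further along at the saddle point, 0 the one in C4-C3's place, and in 22 the two are level or no call can be made; in this step O1-C4 is the further along. On a next step of this step's class allow for 5 points to either side of the class's median: eight of ten or more of its steps lie within that; less far the less uphill that next step is.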